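`[CH:9]#[CH:6].COc1ccc([S:8][OH:3])cc1>>COc1ccc([S@:8]([CH:6]=[CH2:9])=[O:3])cc1`

`[CH:9]#[CH:6].C1CC([S:8][OH:3])C1>>C1CC([S@:8]([CH:6]=[CH2:9])=[O:3])C1`

The pair shown is made of two reactions of a single class: each time, from left to right as drawn, a syn addition of a sulfenic acid to an alkyne over five centres, giving the vinyl sulfoxide.

The single change between the two structures is the group on S8: a 4-methoxyphenyl group in the 4-methoxyphenyl member, a cyclobutyl group in the cyclobutyl member. The 4-methoxyphenyl group is a six-membered ring with a methoxy group opposite its point of attachment; the cyclobutyl group is a four-membered carbon ring. On the left-hand side of each reaction stand two separate molecules: the alkyne, with C6 and C9 joined by a triple bond and one hydrogen on each, and the sulfenic acid, in which S8 bears the group and O3, and O3 bears H3. On the right-hand side stands one molecule, the vinyl sulfoxide, in which S8 bears the group, O3 and C6, and C9 bears the former H3. Two bonds are new there, C9-H3 and C6-S8, and O3-H3 is gone. C9-C6 is a double bond on the right-hand side, and the sulfur-oxygen bond is drawn double there. In both members and on both sides, the varied group is bonded directly to S8 through a ring carbon, which places it on an atom whose bonds change.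

Neither the level nor the medium changes: each number is a reaction energy at B3LYP-D3(BJ)/def2-SVP in the gas phase; right-hand side less left-hand side, taken between the separate, relaxed molecules of the two sides: that is either member's reaction energy; a difference of 1.0 kcal/mol or less is too close to call; above that, the lower reaction energy is the more negative or less positive one; the same structures, optimised at B3LYP-D3(BJ)/def2-SVP, are used for both kinds of energy, and the harmonic frequencies come from that level; free energy is meant at 298.15 K, with each molecule as an ideal gas at 1 atm; where two molecules become one, the free motion of two is traded for vibration in one, and the entropy so lost puts the reaction energy in free energy above the electronic one.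

In electronic energy the reaction energy of the 4-methoxyphenyl member is -27.4 kcal/mol and that of the cyclobutyl member -29.4 kcal/mol, so that the cyclobutyl member lies 2.0 kcal/mol lower.

The 4-methoxyphenyl member's reaction energy in free energy amounts to -14.1 kcal/mol, the cyclobutyl member's to -16.2 kcal/mol, so that the cyclobutyl member lies 2.1 kcal/mol lower.

The difference, the cyclobutyl member's reaction energy less the 4-methoxyphenyl member's, is what a formal exchange would cost or give: the cyclobutyl member's reaction forwards together with the 4-methoxyphenyl member's backwards.

As the kind of energy changes, the 4-methoxyphenyl member's reaction energy shifts by +13.3 kcal/mol, the cyclobutyl member's by +13.2 kcal/mol; the difference was -2.0 kcal/mol and becomes -2.1 kcal/mol: a change of 0.1 kcal/mol.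

From 200 reactions of this class 279 pairs were formed and counted: the median shift of a reaction energy is 14.5 kcal/mol in size, the median change of a difference 0.4 kcal/mol; eight in ten differences change by 0.7 kcal/mol or less; of 191 pairs with a lower member in electronic energy, that member is still the lower in free energy in 178, the other one in none, and the call is too close in 13; this pair is one of the pairs counted for the class.

If a further pair from the class is to be judged, carry the difference in electronic energy over unchanged; eight times out of ten the difference in free energy lies within 0.7 kcal/mol of that; in 178 of the 191 ranked pairs the lower member stays the same; for a single reaction energy the median shift is 14.5 kcal/mol: at least twice a difference's 0.4 kcal/mol; the counts compare one setting with the other and give no verdict on the harmonic treatment.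

Held against that rule, this pair's difference changes by 0.1 kcal/mol, within the rule's 0.7 kcal/mol; in electronic energy as in free energy, the lower reaction energy belongs to the cyclobutyl member.

How often such an estimate holds was counted on some computed cases of the class; for further cases it may hold less often.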